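`[Rh+2:4]<-1<-2<-3<-4([O:5]C(C(C)(C)C)=[O:6])(<-[cH]5[cH-]1[cH]2[cH]3[cH]54)<-[n:2]1c(c(cnc1N(N1C(=O)C(C)=CC1=O)C)C(OCC)=O)-c1[cH:3]csc1`

Both sides of the step keep the cyclopentadienyl ring on Rh4, the bonds Rh4-N2 and Rh4-O5, and the thiophene joined to the pyrimidine, which carries an ethyl ester and a methylated nitrogen leading to a methylmaleimide ring. The step reads: `[Rh+2:4]<-1<-2<-3<-4([O:5]C(C(C)(C)C)=[O:6])(<-[cH]5[cH-]1[cH]2[cH]3[cH]54)<-[n:2]1c(c(cnc1N(N1C(=O)C(C)=CC1=O)C)C(OCC)=O)-c1[cH:3]csc1>>[Rh+2:4]1<-2<-3<-4<-5(<-[O:5]=C(C(C)(C)C)[OH:6])(<-[n:2]6c(N(C)N7C(C(C)=CC7=O)=O)ncc(C(=O)OCC)c6-c6csc[c:3]61)<-[cH]1[cH-]2[cH]3[cH]5[cH]41`

What happens here is a metalation of an aromatic carbon by rhodium, with the proton passed to a bound carboxylate. The first task in answering is to list what sits on the metal. At the start Rh4 bears cyclopentadienyl and pivalate. The pivalate holds Rh4 through O5, O6 stays free, and N2 of the pyrimidine also sits on the metal. OrbMol v2 (a neural network potential) gave both energies and geometries. It is not drawn, but at the start C3 is in contact with Rh4. As drawn, Rh4-C3 and H3-O6 form, and C3-H3 breaks. The new bond closes a chelate ring through Rh4, N2 and C3. This is a single step of the cycle, from a complex taken as already formed. Opening the carboxylate chelate comes before this step and is not in the barrier. The answer now turns to the forecast made ahead of the calculation.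

Given the structures, the kind of step and a remark on the starting form, and no number, the forecaster judged the start already primed, with much of the cost of approach paid, and looked for a modest barrier from this minimum. It reasoned that pivalate was a fairly strong internal base, that the cationic rhodium polarised the C3-H3 bond, and that a plain cyclopentadienyl ring left the metal more electrophilic than a permethylated one. Against this it weighed that C3 was the beta position of the thiophene, less acidic than the alpha carbon beside sulfur, though it was the site that closed a ring through N2. It also allowed a little strain for flattening the twist between pyrimidine and thiophene and for the hydrazine-type substituent crowding the metal beside N2. For the end, it set a strong Rh4-C3 bond and a chelate against trading an anionic oxygen donor for a weaker acid ligand, and judged the exchange about thermoneutral, perhaps slightly downhill in the gas phase. It pictured a fairly central saddle point with the proton in transit, Rh4-C3 already approaching its final length and C3-H3 well stretched.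

OrbMol v2 approximates ωB97M-V/def2-TZVPD, and a small network trained at this level on like steps corrected the electronic energies. The complex is a cation with one charge, treated without a counterion. How far does the path climb, and where does it end? Barriers start from the starting minimum, as gas-phase electronic energy. The calculation yields a climb of 9.1 kcal/mol to the saddle point. The path was traced from one starting conformer. For the barrier the forecast stood at 10.0 kcal/mol, 0.9 kcal/mol too high. The end lies 13.2 kcal/mol below the start. For the end minus the start the guess came to -2.0 kcal/mol, 11.2 kcal/mol too high. Electronic energies hold no zero-point energy, while a hydrogen moves in this step. The drawn end holds pivalic acid on Rh4 through O5, with the former H3 now on O6 and C3 in the new chelate.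

The geometry completes the answer, beginning with the metal and its donors. Rh4-O5 runs from 2.04 Å through 2.10 Å in the transition state to 2.15 Å. At the transition state the angle N2-Rh4-C3 is 75°, in the product form 77°, and the angle O5-Rh4-C3 measures 91° at the saddle. The proton travels between C3 and O6. At the saddle point the angle C3-H3-O6 comes to 170°. At the transition state H3-O6 is 1.32 Å, in the product form 0.98 Å. The verdicts on the saddle point come from the two bonds at carbon. Rh4-C3 is 2.43 Å in the reactant form, 2.16 Å at the transition state and 2.00 Å in the product form. For Rh4-C3 at the transition state the forecast was 2.17 Å, 0.01 Å too long. C3-H3 is 1.09 Å in the reactant form and 1.29 Å in the transition state. The guess for C3-H3 in the transition structure, 1.34 Å, came out 0.05 Å too long.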